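The drawing `CC[N:5]=[N+:4]=[N-:3].C/[CH:7]=[CH:6]/[N+](=O)[O-]>>CC[N:5]1[N:4]=[N:3][C@@H:7](C)[C@@H:6]1[N+](=O)[O-]` places a group on three of the five reacting atoms: an ethyl group on N5, a nitro group on C6 and a methyl group on C7. As drawn, the nitro and methyl groups lie on opposite sides of the C6-C7 double bond. One molecule is ethyl azide, a chain of three nitrogens in which N5 is doubly bonded to N4 and N4 to N3, with a formal positive charge on N4 and a formal negative charge on N3. The other molecule is a three-carbon alkene that bears the nitro group at one end of its double bond. N5-C6 forms, joining the ethyl-bearing nitrogen to the nitro-bearing carbon, and N3-C7 forms in the same step, joining the unsubstituted terminal nitrogen to the methyl-bearing carbon. C6-C7 drops to a single bond, as does N5-N4. What is new in the product is a ring of five atoms, with N5, N4, N3, C7 and C6 in that order around it. N4 and N3 are formally uncharged in this ring, and C6 and C7 are stereocentres as drawn. The numbers of 48 reactions of our own computing, each, as drawn, a 1,3-dipolar cycloaddition of an azide to an alkene, stand together on a card (a summary in numbers, counted over reactions of one class) of this reaction's class; all of them pair an azide with an (E)-1,2-disubstituted alkene. The setting: electronic energy, ωB97M-V/def2-TZVP//B3LYP-D3(BJ)/def2-SVP, the gas phase; a barrier is measured from the separated molecules. From 12.6 kcal/mol to 20.8 kcal/mol run the middle eight tenths of the card's barriers; the median of all is 16.8 kcal/mol. The card's test on itself: each member is left out in turn and given the median of the others; the mean absolute error is 2.6 kcal/mol, and 46% of the estimates lie within two kcal/mol. Made without this reaction, the estimate is 16.8 kcal/mol. This reaction's calculated barrier is 17.4 kcal/mol. Of the card's barriers eight in ten fill a range, and this one lies inside it. The estimate stands 0.6 kcal/mol too low, which is smaller than the 2.6 kcal/mol that the card errs by on the mean. At the saddle point, N5-C6 spans 2.03 Å to 2.16 Å over the card's middle eight tenths, is estimated at 2.08 Å and calculated at 2.12 Å; N3-C7 spans 2.05 Å to 2.26 Å over the card's middle eight tenths, is estimated at 2.15 Å and calculated at 2.03 Å. The estimate has the two forming bonds the wrong way round: it makes N3-C7 the longer, the calculation N5-C6.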